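How far along its path does the saddle point of this step lie, and does the step go with its class?

Good question, and the place to begin is the drawing, with the groups on and beside the reacting atoms: `CC(C)/[CH:4]=[S+:1]/[O-:2].C[C:7]#[C:6]Br>>CC(C)[C@@H:4]1[S:1][O:2][C:7](C)=[C:6]1Br`. On the left stands the sulfine `CC(C)/[CH:4]=[S+:1]/[O-:2]`. Its carbon, C4, carries one hydrogen and an isopropyl group. C4 is double-bonded to S1, and S1, with a formal positive charge, holds O2, with a formal negative charge. Beside it stands the alkyne `C[C:7]#[C:6]Br`. Its triple bond joins C6 and C7, and its two ends differ: C6 carries a bromine atom, C7 a methyl group. On the right stands the product `CC1=C(Br)[C@H](C(C)C)SO1`. As drawn, from left to right, this step is a 1,3-dipolar cycloaddition of a sulfine (a thiocarbonyl oxide) to an alkyne.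

Now let us take the step atom by atom. One partner brings the chain of C4, S1 and O2; the other brings C6 and C7. Two bonds form. C4-C6 is a new bond, and it joins the carbon with the isopropyl group to the carbon with the bromine. O2-C7 is a new bond, and it joins the oxygen to the carbon with the methyl group. C4-S1 drops to a single bond. C6-C7 drops to a double bond. At the saddle point the reacting atoms form a ring of five atoms.

Look next at the product as drawn. It is a ring of five atoms, with one sulfur, one oxygen and three carbons. Starting from C4, the ring runs through S1, O2, C7 and C6 and back to C4. Each group stays where it was: the isopropyl group and the hydrogen on C4, the bromine on C6, the methyl group on C7. C4 now has four different neighbours, and the drawing gives it a defined configuration. S1 has two neighbours, C4 and O2, and the formal charges on S1 and O2 are gone.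

A bond's progress is the share made of its change in Wiberg bond order from end to end of the path; the energies, electronic, in the gas phase, at B3LYP-D3(BJ)/def2-SVP, count from the complex of the two partners. 17.5 kcal/mol up to the saddle point, -63.9 kcal/mol from end to end of the path. The saddle point in numbers: C4-C6 2.28 Å (bond order 0.31) and O2-C7 2.21 Å (bond order 0.26). The 405 steps of its class, computed alike, have a median of 30% for how far the two forming bonds have come at the saddle point, and eight of ten lie between 28% and 31%; here it is 27% on the mean: this step lies at the lower edge of that span, within a point of its end. Of these steps the half with a reaction energy of -57.5 kcal/mol or under has its saddle points at a median of 29%, the other half at 30%: within a point of each other: in this class the two halves do not part; this step is of the more downhill half. Three classes, computed alike and ordered by their median reaction energies, each with that median and, behind it, the median of how far the bonds have come at its saddle points: this step's class, 405 steps: -57.5 kcal/mol, 30%; a hetero-Diels-Alder reaction of a diene with a heterodienophile, 614 steps: -15.4 kcal/mol, 43%; a loss of carbon monoxide from a furan-2,3-dione to an alpha-oxoketene, 158 steps: +18.8 kcal/mol, 69%. A next step of this step's class has 2 points to allow for around the class's median: eight of ten or more of its steps keep within that. Oxidised sulfur needs a larger basis than def2-SVP. With the geometries unchanged, a better level, ωB97M-V/def2-TZVP, gives this step a barrier of 24.7 kcal/mol and a reaction energy of -55.2 kcal/mol. At ωB97M-V/def2-TZVP the median reaction energy for this step's class would be about -50 kcal/mol in place of -57.5 kcal/mol.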